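`C/[CH:2]=[CH:4]/[N:8](C)[C:7](=O)O`

Four atoms, C2, C4, N8 and C7, make up the ring of reacting atoms at the saddle point of this step: `C/[CH:2]=[CH:4]/[N:8](C)[C:7](=O)O>>C[CH:2]([C:7](=O)O)/[CH:4]=[N:8]/C`. What can you read off the two structures? On the left, N8 carries a methyl group and the carboxyl carbon C7, and it is joined to C4, one end of a carbon-carbon double bond. The other end of that double bond, C2, bears a methyl group. On the right, C7 stands on C2, and N8 is doubly bonded to C4. So the carboxyl group has moved from nitrogen to carbon. C7-C2 forms and N8-C7 breaks. N8-C4 rises to a double bond, and C4-C2 drops to a single bond.

Where do the geometries come from? The saddle point and the minima on both sides were optimised at B3LYP-D3(BJ)/def2-SVP in gas phase, and each other level here is a single point on those geometries. Two questions are open. How high is the barrier for this step? And how far does that number differ from one level to the next? Energies are given in electronic energy at B3LYP-D3(BJ)/def2-SVP in the gas phase, unless something else is named, and a barrier is counted from the minimum at the reactant end of the path.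

Begin with the level of the optimisation, where the calculation gives a barrier in electronic energy above the minimum at the reactant end of the path at B3LYP-D3(BJ)/def2-SVP in the gas phase that comes to 58.8 kcal/mol. The first single point shows a barrier in electronic energy above the minimum at the reactant end of the path at B3LYP/def2-SVP//B3LYP-D3(BJ)/def2-SVP in the gas phase that comes to 58.9 kcal/mol. The second brings a barrier in electronic energy above the minimum at the reactant end of the path at M06-2X/def2-TZVP//B3LYP-D3(BJ)/def2-SVP in the gas phase that comes to 58.8 kcal/mol. The third yields a barrier in electronic energy above the minimum at the reactant end of the path at ωB97M-V/def2-TZVP//B3LYP-D3(BJ)/def2-SVP in the gas phase that comes to 56.8 kcal/mol.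

Now look at the two ends of the path, in the same order. You start from a reaction energy in electronic energy between the minima at the two ends of the path at B3LYP-D3(BJ)/def2-SVP in the gas phase that comes to 6.7 kcal/mol. Next you meet a reaction energy in electronic energy between the minima at the two ends of the path at B3LYP/def2-SVP//B3LYP-D3(BJ)/def2-SVP in the gas phase that comes to 6.8 kcal/mol. Then comes a reaction energy in electronic energy between the minima at the two ends of the path at M06-2X/def2-TZVP//B3LYP-D3(BJ)/def2-SVP in the gas phase that comes to 5.5 kcal/mol. The third single point leaves you with a reaction energy in electronic energy between the minima at the two ends of the path at ωB97M-V/def2-TZVP//B3LYP-D3(BJ)/def2-SVP in the gas phase that comes to 3.4 kcal/mol.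

What separates each single point from the level of the optimisation? Take the barrier once again, and keep the order. For the first single point, in electronic energy in the gas phase, the change from B3LYP-D3(BJ)/def2-SVP to B3LYP/def2-SVP//B3LYP-D3(BJ)/def2-SVP moves the barrier, counted from the minimum at the reactant end of the path, by 0.2 kcal/mol, which counts as about the same. For the second, in electronic energy in the gas phase, the change from B3LYP-D3(BJ)/def2-SVP to M06-2X/def2-TZVP//B3LYP-D3(BJ)/def2-SVP moves the barrier, counted from the minimum at the reactant end of the path, by 0.0 kcal/mol, which counts as about the same. And for the third, in electronic energy in the gas phase, the change from B3LYP-D3(BJ)/def2-SVP to ωB97M-V/def2-TZVP//B3LYP-D3(BJ)/def2-SVP lowers the barrier, counted from the minimum at the reactant end of the path, by 2.0 kcal/mol.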